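`C/[N+:6]([CH2-:3])=[CH:5]/[C:2](C)=[O:1].CC(=O)N[CH:7]=[CH2:10]`

The only change between these two reactions is the group on C7 of the alkene: acetamido in one, methyl in the other. The acetamido member is `C/[N+:6]([CH2-:3])=[CH:5]/[C:2](C)=[O:1].CC(=O)N[CH:7]=[CH2:10]>>CC(=O)N[C@@H:7]1[CH2:3][N:6](C)[C@@H:5]([C:2](C)=[O:1])[CH2:10]1`, and the methyl member is `C/[N+:6]([CH2-:3])=[CH:5]/[C:2](C)=O.C[CH:7]=[CH2:10]>>C[N:6]1[CH2:3][C@@H:7](C)[CH2:10][C@@H:5]1[C:2](C)=O`. Both use the same dipole, `[CH2-:3]/[N+:6](C)=[CH:5]\[C:2](C)=[O:1]`, with N6 in the middle, C3 a methylene end and C5 carrying an acetyl group through C2. On the drawing, two bonds form, C5-C10 and C3-C7, and C10-C7 and C5-N6 each drop to a single bond. The product is a five-membered ring with one nitrogen. C7 gains a bond, and its neighbour C10 gains the other. The swapped group sits directly on C7.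

Two things are open. How high is the barrier with each group? What do the two forming bonds look like at each transition state?

What follows is electronic energy at ωB97M-V/def2-TZVP on geometries from B3LYP-D3(BJ)/def2-SVP in the gas phase, with each barrier counted from the separated molecules, wherever nothing else is named. Each member's transition state is the endo one; the exo paths are not compared here. Start with the barrier: going from the methyl member to the acetamido member raises the barrier in electronic energy above the separated molecules at ωB97M-V/def2-TZVP//B3LYP-D3(BJ)/def2-SVP in the gas phase by 1.9 kcal/mol, from 7.4 kcal/mol to 9.3 kcal/mol. Two other barriers belong beside these: the barrier in electronic energy above the separated molecules at B3LYP-D3(BJ)/def2-SVP in the gas phase for the methyl member, 3.5 kcal/mol, and that for the acetamido member, 4.3 kcal/mol, are about the same.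

Now the transition states, one member beside the other, starting at the carbon that carries the group. The new bond there is C3-C7, and the calculation has C3-C7 at 2.21 Å at the transition state of the methyl member and C3-C7 at 2.24 Å at the transition state of the acetamido member. By bond order is meant the Wiberg bond order in the IAO basis, at B3LYP-D3(BJ)/def2-SVP. On that measure, the share of its change in bond order that C3-C7 has made at the transition state of the methyl member, 36%, and that at the transition state of the acetamido member, 38%, are about the same.

The other new bond is C5-C10, at the neighbouring carbon C10. C5-C10 at the transition state of the methyl member, 2.50 Å, is longer than that bond at the transition state of the acetamido member, 2.36 Å. On the same measure, the share of its change in bond order that C5-C10 has made at the transition state of the acetamido member, 31%, is larger than that at the transition state of the methyl member, 24%.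

Within each member the two new bonds can be set side by side as well. C3-C7 at the transition state of the methyl member, 2.21 Å, is shorter than C5-C10, 2.50 Å, and C3-C7 at the transition state of the acetamido member, 2.24 Å, is shorter than C5-C10, 2.36 Å. Placing the whole structure on the path, the transition state is early in both members. At the end of the step stands the ring product, and the reaction energy in electronic energy between the separate, relaxed molecules of the two sides at ωB97M-V/def2-TZVP//B3LYP-D3(BJ)/def2-SVP in the gas phase for the methyl member, -56.8 kcal/mol, is lower than that for the acetamido member, -53.7 kcal/mol.

Does the C5-C10 distance at the transition state go along with the barrier in this pair?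

In this pair the lower barrier in electronic energy above the separated molecules at ωB97M-V/def2-TZVP//B3LYP-D3(BJ)/def2-SVP in the gas phase goes with the longer C5-C10 distance at the transition state.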